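Which bonds change, in what sequence and over what barrier, in the step `C[CH:7]=[CH2:3].C=C(C)/[C:6](=[N:8]/[H])[CH:5]=O>>C=C(C)[C:6]#[N:8].C[CH:7]([CH:5]=O)[CH3:3]`?

In the imine, C6 carries three groups: N8 with its hydrogen H8, the aldehyde carbon C5, and an isopropenyl group. In the alkene, C7 bears a methyl group and C3 is the methylene end. C3-H8 and C7-C5 form, while H8-N8 and C5-C6 break. C7-C3 drops to a single bond, and C6-N8 rises to a triple bond, giving the cyano group. At the transition state the reacting atoms form a ring of six atoms: H8, N8, C6, C5, C7 and C3.

The forecaster reasoned that H8 would be the most mobile piece, so H8-N8 should change before C7-C5. It reasoned that the shift of H8 onto C3 would leave positive character at C7, where the methyl group should favour it. It concluded that the path should run in two stages, a hydrogen shift and then the carbon-carbon reorganization. The forecaster judged that the transition state would be central, with the formation of the cyano group pulling the saddle back. It reasoned that the barrier should reflect the breaking of a carbon-carbon bond and a nitrogen-hydrogen bond at an unactivated alkene, moderated by the strong cyano group.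

Now the path. What follows is electronic energy at B3LYP-D3(BJ)/def2-SVP in the gas phase wherever nothing else is named, with each barrier counted from the complex of the two partners. For the bonds, the charges are IAO charges and the bond orders are of Wiberg's kind, in the IAO basis.

Take the bonds C7-C5 and H8-N8: at 24% of the stretch of the path in which the bonds change the electronic energy at B3LYP-D3(BJ)/def2-SVP in the gas phase is 35.0 kcal/mol above the complex of the two partners, with C3-H8 at 1.81 Å (bond order 0.07), C7-C5 at 2.07 Å (0.23), H8-N8 at 1.03 Å (0.84), C5-C6 at 1.57 Å (0.90).

Where does the transition state lie? The transition state lies at 53% of the stretch of the path in which the bonds change. The blind forecast that the transition state would be central holds: judged by how far the bond changes have come, the transition state is central.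

The calculation finds a barrier of 51.6 kcal/mol in electronic energy above the complex of the two partners at B3LYP-D3(BJ)/def2-SVP in the gas phase. Next to that figure stands a barrier of 60.6 kcal/mol in electronic energy above the complex of the two partners at ωB97M-V/def2-TZVP//B3LYP-D3(BJ)/def2-SVP in the gas phase. On the height, the blind forecast of 36.0 kcal/mol for the barrier in electronic energy above the complex of the two partners at B3LYP-D3(BJ)/def2-SVP in the gas phase came out 15.6 kcal/mol too low.

Do the bonds change together or one after the other? The blind forecast that the path would run in two stages does not hold: along the path the bonds change in one stage. As to the sequence, the forecast that H8-N8 would change before C7-C5 along the path does not hold: along the path C7-C5 changes before H8-N8. C7-C5 is half changed at 40% of the stretch of the path in which the bonds change, while H8-N8 is half changed at 56% of that stretch. Along the path C5-C6 lags behind C7-C5.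

Turn then to C3-H8 and C5-C6: at 77% of the stretch of the path in which the bonds change the electronic energy at B3LYP-D3(BJ)/def2-SVP in the gas phase is 29.3 kcal/mol above the complex of the two partners, with C3-H8 at 1.09 Å (bond order 0.83), C7-C5 at 1.56 Å (0.93), H8-N8 at 1.64 Å (0.11), C5-C6 at 1.99 Å (0.24). The point at 77% of that stretch is not the path's end: its energy stands 50.3 kcal/mol above the minimum at the product end of the path. The step has a -21.0 kcal/mol reaction energy in electronic energy between the minima at the two ends of the path at B3LYP-D3(BJ)/def2-SVP in the gas phase.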